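Look first at the azide `CC(C)[N:3]=[N+:8]=[N-:7]`. N3 carries an isopropyl group, N8 stands in the middle with no substituent, and N7 is the bare terminal nitrogen. The alkene `CC[C:4](C)=[CH2:5]` has two very different ends: C4 carries a methyl group and an ethyl group, while C5 is a methylene end with two hydrogens.

Two pairings are open, and both deserve drawing out. One puts the substituted carbon on the terminal nitrogen: `CC(C)[N:3]=[N+:8]=[N-:7].CC[C:4](C)=[CH2:5]>>CC[C@@:4]1(C)[N:7]=[N:8][N:3](C(C)C)[CH2:5]1`. Here N3-C5 forms and N7-C4 forms, giving `CC[C@]1(C)CN(C(C)C)N=N1`. The other puts the substituted carbon on the substituted nitrogen: `CC(C)[N:3]=[N+:8]=[N-:7].CC[C:4](C)=[CH2:5]>>CC[C@@:4]1(C)[N:3](C(C)C)[N:8]=[N:7][CH2:5]1`. Here N3-C4 forms and N7-C5 forms, giving `CC[C@:4]1(C)[CH2:5][N:7]=[N:8][N:3]1C(C)C`. Each product is a five-membered ring of three nitrogens and two carbons, with the isopropyl group on N3 and the methyl and ethyl groups on C4. In one product N3 is bonded to the methylene carbon, and in the other it is bonded to C4. In both, C4-C5 drops to a single bond and N3-N8 drops to a single bond, while a double bond remains between N7 and N8.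

The forecaster reasoned that the two alkyl groups on C4 would push electron density toward C5. It reasoned that the azide would act as the electron acceptor in this pair, with its accepting orbital concentrated on N7. The forecaster argued that this match would pair N7 with C5 and leave C4 to N3. It thought that C4 would take on some positive character, stabilised by its ethyl and methyl groups. The forecaster judged that an isopropyl group beside a quaternary carbon would count against this pairing, but that the two could stagger past each other in the five-membered transition state. The forecaster expected that the path with C4 on N3 would have the lower barrier.

Unless something else is named, an energy here is an electronic energy at ωB97M-V/def2-TZVP on geometries from B3LYP-D3(BJ)/def2-SVP in the gas phase and a barrier is counted from the separated molecules. The blind forecast that the substituted carbon at substituted nitrogen path would have the lower barrier does not hold: the barrier in electronic energy above the separated molecules at ωB97M-V/def2-TZVP//B3LYP-D3(BJ)/def2-SVP in the gas phase on the substituted carbon at terminal nitrogen path, 21.8 kcal/mol, and that on the substituted carbon at substituted nitrogen path, 21.0 kcal/mol, are about the same.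

Set side by side, the barrier in electronic energy above the separated molecules at ωB97M-V/def2-TZVP//B3LYP-D3(BJ)/def2-SVP in the gas phase of the substituted carbon at substituted nitrogen path and that of the substituted carbon at terminal nitrogen path lie 0.8 kcal/mol apart, which counts as about the same. The substituted carbon at substituted nitrogen path and the substituted carbon at terminal nitrogen path lie too close to name a winner.

What do the two transition states look like in detail? In each, the reacting atoms form a ring of five atoms. By bond order is meant the Wiberg bond order in the IAO basis, by charge the IAO charge, at B3LYP-D3(BJ)/def2-SVP. The transition state is early in both paths.

Start with the new bonds of the path that puts C4 on N7. N3-C5 has covered 34% of the way to its product bond order at the transition state of the substituted carbon at terminal nitrogen path, and N7-C4 has covered 35% of the way to its product bond order.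

Now the same question for the path that puts C4 on N3. N3-C4 has covered 31% of the way to its product bond order at the transition state of the substituted carbon at substituted nitrogen path, and N7-C5 has covered 38% of the way to its product bond order.

Next come the charges at the two transition states, beginning with the terminal nitrogen. The charge on N7 at the transition state of the substituted carbon at terminal nitrogen path, -0.19 e, and that at the transition state of the substituted carbon at substituted nitrogen path, -0.18 e, are about the same. The nitrogen with the isopropyl group shows -0.21 e on N3 at the transition state of the substituted carbon at terminal nitrogen path, beside -0.23 e on N3 at the transition state of the substituted carbon at substituted nitrogen path. On the alkene carbons, the path that puts C4 on N7 has 0.02 e on C4 at the transition state of the substituted carbon at terminal nitrogen path and -0.26 e on C5. The path that puts C4 on N3 has 0.08 e on C4 at the transition state of the substituted carbon at substituted nitrogen path and -0.31 e on C5.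

Now the two ring products. The reaction energy in electronic energy between the separate, relaxed molecules of the two sides at ωB97M-V/def2-TZVP//B3LYP-D3(BJ)/def2-SVP in the gas phase on the substituted carbon at substituted nitrogen path, -29.0 kcal/mol, is higher than that on the substituted carbon at terminal nitrogen path, -31.1 kcal/mol.

One more pair of barriers comes from the method behind the geometries. The barrier in electronic energy above the separated molecules at B3LYP-D3(BJ)/def2-SVP in the gas phase on the substituted carbon at terminal nitrogen path, 15.5 kcal/mol, is higher than that on the substituted carbon at substituted nitrogen path, 14.4 kcal/mol.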